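`Cl[C:2]#[CH:7].Cl[B:5](Cl)[Cl:4]`

C7-B5 and C2-Cl4 have to be made and B5-Cl4 has to be broken in `Cl[C:2]#[CH:7].Cl[B:5](Cl)[Cl:4]>>Cl[C:2](=[CH:7][B:5](Cl)Cl)[Cl:4]`. The step drawn here, read from left to right, is a haloboration of an alkyne, boron and the halogen adding to one side over four centres.

What are the two molecules? The alkyne is chloroethyne, `[CH:7]#[C:2]Cl`: C2 bears a chlorine atom, C7 bears a hydrogen atom, and the two carbons share a triple bond. The other molecule is boron trichloride, `Cl[B:5](Cl)[Cl:4]`: B5 carries three chlorine atoms, one of them Cl4.

Which carbon takes which atom? B5 goes to C7, the end that bears hydrogen, and Cl4 goes to C2, the end that already bears a chlorine atom.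

What is new in the product, `Cl[B:5](Cl)[CH:7]=[C:2](Cl)[Cl:4]`? C2 bears two chlorine atoms, C7 bears hydrogen and the dichloroboryl group, and C7-C2 is a double bond.

Gas phase, electronic energies, barriers from the separated molecules; the geometries come from B3LYP-D3(BJ)/def2-SVP. This step's barrier is 20.0 kcal/mol at M06-2X/def2-TZVP and 17.2 kcal/mol at ωB97M-V/def2-TZVP: it moves by -2.8 kcal/mol. Computed alike, 87 steps of its class show a median move of -2.5 kcal/mol; the middle eight tenths reach from -3.2 kcal/mol to -1.9 kcal/mol: this step lies inside that span. What carries over to a next step computed alike is the barrier at M06-2X/def2-TZVP plus the class's median, with an allowance of 0.7 kcal/mol, as an estimate of the barrier at ωB97M-V/def2-TZVP: the sum lay that near in eight of ten or more of the steps counted. If nothing is added, this step's barrier at M06-2X/def2-TZVP is 2.8 kcal/mol off the one at ωB97M-V/def2-TZVP; counting the median in, the sum is 17.5 kcal/mol, the distance 0.3 kcal/mol: within the allowance. This step belongs to the 87 steps counted.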